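In `[H]/[C-:9]=[N+:6](\N)[C:1]1(C)NO1>>C[C:1]1(/[CH:9]=[N:6]/N)NO1`, one hydrogen sits on C9, an amino group sits on N6, and a methyl group sits on C1. This step is classed by the bonds that change in it: a carbon-carbon bond forms and a carbon-nitrogen bond breaks; the other members are steps that start from one molecule, taken from a public data set and computed anew, that share this pattern. The class takes in which changing bonds share an atom and leaves out all else in a structure; in size the members go up to 10 non-hydrogen atoms. The starting molecule is drawn with formal charges on two neighbouring atoms: C9 carries the minus, N6 carries the plus, and a double bond joins the pair. N6 has three partners: C9, its amino nitrogen and C1. Besides the methyl group and N6, C1 carries a ring nitrogen and a ring oxygen. These two are bonded to each other and close a three-membered ring with C1, an oxaziridine, and the ring nitrogen bears a hydrogen. Two bonds change, and C1 is in both of them: C1-N6 breaks and C1-C9 forms, which hands the ring carbon from N6 to the neighbouring C9. The product, `C[C:1]1(/[CH:9]=[N:6]/N)NO1`, is an uncharged hydrazone: C1 now bears C9 in place of N6, C9 has C1 and its hydrogen as single-bonded partners, and N6 is doubly bonded to C9 and singly bonded to its amino nitrogen. Both barriers count from the minimum at the reactant end of the path, at B3LYP-D3(BJ)/def2-SVP in the gas phase, with geometries and harmonic frequencies of that level; in this class one molecule passes through the saddle point. No vibration is ever at rest; what all of them keep at absolute zero is the zero-point energy, and its change enters the barrier. This step's barrier is 48.3 kcal/mol in electronic energy and 45.6 kcal/mol with zero-point energy: a correction of -2.7 kcal/mol. In the 135 steps counted for this class the median correction is -1.7 kcal/mol, four in five from -2.8 kcal/mol to -1.0 kcal/mol; this step's correction lies inside that range. A margin of 1.1 kcal/mol around the electronic barrier less 1.7 kcal/mol took in at least four in five of these steps: keep it for a further step. Here: 48.3 kcal/mol less 1.7 kcal/mol leaves 46.6 kcal/mol, against 45.6 kcal/mol computed: 1.0 kcal/mol apart, inside the margin.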